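Two new bonds have to be made in `Br/[CH:8]=[CH:9]/[CH:3]=[CH2:7].Brc1ccc(C[CH:4]=[O:2])cc1>>Brc1ccc(C[C@H:4]2[CH2:7][CH:3]=[CH:9][C@@H:8](Br)[O:2]2)cc1`: C7-C4 and C8-O2. C7 is the methylene end of the diene and C4 is the aldehyde carbon, while C8 is the diene carbon that carries bromine and O2 is the aldehyde oxygen. In the same step C7-C3 drops to a single bond, C9-C8 drops to a single bond, C4-O2 drops to a single bond, and C3-C9 rises to a double bond. The product ring holds six atoms: O2, C4, C7, C3, C9 and C8. As drawn, from left to right, this step is a hetero-Diels-Alder reaction of a diene with a heterodienophile. At the transition state the reacting atoms form a ring of six atoms, and its shape is endo.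

How high is the climb to that saddle point? Which of its several barriers is a chemist to quote, and how far apart do they stand from one kind of energy, one level and one medium to the next?

The setting, unless another is named: electronic energy, ωB97M-V/def2-TZVP//B3LYP-D3(BJ)/def2-SVP, the gas phase, with a barrier measured from the separated molecules. The calculation finds a barrier that comes to 22.2 kcal/mol above the separated molecules, in electronic energy at ωB97M-V/def2-TZVP//B3LYP-D3(BJ)/def2-SVP in the gas phase. Zero-point energy comes in next, with a barrier that comes to 24.6 kcal/mol above the separated molecules, in electronic energy with zero-point energy at ωB97M-V/def2-TZVP//B3LYP-D3(BJ)/def2-SVP in the gas phase. The next kind is enthalpy, with a barrier that comes to 23.5 kcal/mol above the separated molecules, in enthalpy at ωB97M-V/def2-TZVP//B3LYP-D3(BJ)/def2-SVP in the gas phase.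

The free energy of activation is the free-energy gap between the saddle point and the separated molecules at a given temperature and standard state. The harmonic treatment gives a barrier that comes to 39.1 kcal/mol above the separated molecules, in free energy (harmonic, 1 atm) at ωB97M-V/def2-TZVP//B3LYP-D3(BJ)/def2-SVP in the gas phase. Low modes handled separately give a barrier that comes to 39.8 kcal/mol above the separated molecules, in free energy (low modes after Grimme, 1 atm) at ωB97M-V/def2-TZVP//B3LYP-D3(BJ)/def2-SVP in the gas phase. A change of standard state brings a barrier that comes to 37.2 kcal/mol above the separated molecules, in free energy (harmonic, 1 M) at ωB97M-V/def2-TZVP//B3LYP-D3(BJ)/def2-SVP in the gas phase, and beside it a barrier that comes to 37.9 kcal/mol above the separated molecules, in free energy (low modes after Grimme, 1 M) at ωB97M-V/def2-TZVP//B3LYP-D3(BJ)/def2-SVP in the gas phase.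

Now the same geometries at other levels. On the geometries optimised at B3LYP-D3(BJ)/def2-SVP, the saddle point's and those of the minima on both sides, the barrier in electronic energy above the separated molecules in the gas phase comes to 15.7 kcal/mol at B3LYP-D3(BJ)/def2-SVP, 20.0 kcal/mol at B3LYP-D3(BJ)/def2-TZVP, 22.7 kcal/mol at M06-2X/def2-TZVP, 19.3 kcal/mol at ωB97X-D/def2-SVP and 22.2 kcal/mol at ωB97M-V/def2-TZVP. Staying with the functional of the geometry, with B3LYP-D3(BJ)/def2-SVP as the reference, B3LYP-D3(BJ)/def2-TZVP//B3LYP-D3(BJ)/def2-SVP gives a barrier, counted from the separated molecules, that is 4.3 kcal/mol higher, in electronic energy in the gas phase. For a different functional, with B3LYP-D3(BJ)/def2-SVP as the reference, M06-2X/def2-TZVP//B3LYP-D3(BJ)/def2-SVP gives a barrier, counted from the separated molecules, that is 7.0 kcal/mol higher, in electronic energy in the gas phase. For a third, with B3LYP-D3(BJ)/def2-SVP as the reference, ωB97X-D/def2-SVP//B3LYP-D3(BJ)/def2-SVP gives a barrier, counted from the separated molecules, that is 3.6 kcal/mol higher, in electronic energy in the gas phase.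

Solvent comes last, and the calculation treats two solvents with two continuum models each. For the first solvent, at B3LYP-D3(BJ)/def2-SVP, in electronic energy, a conductor-like polarizable continuum model of acetonitrile in place of the gas phase raises the barrier, counted from the separated molecules, by 2.6 kcal/mol, and at B3LYP-D3(BJ)/def2-SVP, in electronic energy, the SMD (solvation model based on density) continuum model of acetonitrile in place of the gas phase raises the barrier, counted from the separated molecules, by 2.6 kcal/mol. For the second, at B3LYP-D3(BJ)/def2-SVP, in electronic energy, a conductor-like polarizable continuum model of toluene in place of the gas phase raises the barrier, counted from the separated molecules, by 1.5 kcal/mol, and at B3LYP-D3(BJ)/def2-SVP, in electronic energy, the SMD (solvation model based on density) continuum model of toluene in place of the gas phase raises the barrier, counted from the separated molecules, by 1.7 kcal/mol.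

The ring closure shows a reaction energy that comes to -22.3 kcal/mol between the minima at the two ends of the path, in electronic energy at B3LYP-D3(BJ)/def2-SVP in the gas phase. The step ends with a reaction energy that comes to -22.8 kcal/mol between the minima at the two ends of the path, in electronic energy at ωB97M-V/def2-TZVP//B3LYP-D3(BJ)/def2-SVP in the gas phase.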